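`C=[CH:9][CH2:8][C:1](C)=[C:4](N)[NH2:7]`

Six atoms make up the ring in which the bonds change at the saddle point: H7, N7, C4, C1, C8 and C9. Going round it in the reactant `C=[CH:9][CH2:8][C:1](C)=[C:4](N)[NH2:7]`, H7 sits on N7, N7 is bonded to C4, C4 is double-bonded to C1, C1 carries the methylene carbon C8, and C8 is bonded to the vinyl carbon C9. The ring closes at the gap from C9 to H7.

What has to happen, read from the whole step `C=[CH:9][CH2:8][C:1](C)=[C:4](N)[NH2:7]>>[H]/[N:7]=[C:4](\N)[C:1](C)=[CH2:8].C=[CH2:9]`: the C9-H7 bond forms. The N7-H7 bond breaks. The C8-C9 bond breaks. The C4-N7 bond rises to a double bond, C4-C1 drops to a single bond, and C8-C1 rises to a double bond. One molecule goes in and two come out, the amidine-type fragment `[H]/[N:7]=[C:4](\N)[C:1](=[CH2:8])C` and ethene `C=C`. The second amino group on C4 and the methyl group on C1 stay where they are and take no part in the ring.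

Note to self on how the numbers were made: the saddle point and the minima on both sides were optimised at B3LYP-D3(BJ)/def2-SVP, and every other level is a single point on those structures. Convention for everything below: the level is B3LYP-D3(BJ)/def2-SVP in the gas phase and the energies are given in electronic energy, unless something else is named; a barrier is counted from the minimum at the reactant end of the path.

Questions I want answered. How far does the barrier differ once the level is changed? Which way does each change go? How high is the barrier at each level?

Shifts come ahead of the absolute values, taken in the order of the level names. For the variant that differs only in the dispersion term, in electronic energy in the gas phase, the change from B3LYP-D3(BJ)/def2-SVP to B3LYP/def2-SVP//B3LYP-D3(BJ)/def2-SVP moves the barrier, counted from the minimum at the reactant end of the path, by 0.1 kcal/mol, which counts as about the same. Next, in electronic energy in the gas phase, the change from B3LYP-D3(BJ)/def2-SVP to M06-2X/def2-TZVP//B3LYP-D3(BJ)/def2-SVP raises the barrier, counted from the minimum at the reactant end of the path, by 6.8 kcal/mol. For the remaining one, in electronic energy in the gas phase, the change from B3LYP-D3(BJ)/def2-SVP to ωB97M-V/def2-TZVP//B3LYP-D3(BJ)/def2-SVP raises the barrier, counted from the minimum at the reactant end of the path, by 7.3 kcal/mol.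

Now the barriers themselves, same order of levels: keeping the structures of the saddle point and of the minima on both sides as B3LYP-D3(BJ)/def2-SVP gave them, the barrier in electronic energy above the minimum at the reactant end of the path in the gas phase is 53.9 kcal/mol at B3LYP-D3(BJ)/def2-SVP, 54.0 kcal/mol at B3LYP/def2-SVP, 60.7 kcal/mol at M06-2X/def2-TZVP and 61.2 kcal/mol at ωB97M-V/def2-TZVP.

Reaction energies get their own paragraph, again level by level. The geometry's own level yields a reaction energy in electronic energy between the minima at the two ends of the path at B3LYP-D3(BJ)/def2-SVP in the gas phase that comes to 14.5 kcal/mol. Next comes a reaction energy in electronic energy between the minima at the two ends of the path at B3LYP/def2-SVP//B3LYP-D3(BJ)/def2-SVP in the gas phase that comes to 12.3 kcal/mol. The third entry is a reaction energy in electronic energy between the minima at the two ends of the path at M06-2X/def2-TZVP//B3LYP-D3(BJ)/def2-SVP in the gas phase that comes to 15.8 kcal/mol. The fourth entry in my notes is a reaction energy in electronic energy between the minima at the two ends of the path at ωB97M-V/def2-TZVP//B3LYP-D3(BJ)/def2-SVP in the gas phase that comes to 14.6 kcal/mol.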